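`O=[N+]([O-])c1ccc([C:6]#[N+:1][CH-:8]/[CH:9]=[CH:2]\[CH3:5])cc1`

The bond to be broken is H5-C5 and the bond to be made is H5-C6, in the reaction `O=[N+]([O-])c1ccc([C:6]#[N+:1][CH-:8]/[CH:9]=[CH:2]\[CH3:5])cc1>>O=[N+]([O-])c1ccc(/[CH:6]=[N:1]/[CH:8]=[CH:9]\[CH:2]=[CH2:5])cc1`. As drawn, from left to right, this step is a [1,6] shift of hydrogen from a methyl group, cis to the dipole on the far carbon of the vinyl group, to the nitrile carbon of a C-vinyl nitrile ylide, giving a 2-azatriene. In the reactant, C5 is a methyl carbon at one end of the chain C5, C2, C9, C8, N1, C6, and C6 at the other end carries the para-nitrophenyl ring, which is drawn alike on both sides. N1 bears a positive formal charge and C8 a negative one; in the product, neither atom carries a formal charge. The hydrogen leaves one end of the chain and arrives at the other, and the bonds between the two ends are redrawn in the same step. C5-C2 rises to a double bond, C9-C8 rises to a double bond, C2-C9 drops to a single bond, and the triple bond N1-C6 becomes a double bond.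

Three questions stand open. How high is the barrier to this transfer of H5? How far does that number move when other levels are applied to the same structures, and when the medium changes? And where does the step lead in energy?

A barrier needs a convention before it can be quoted: what follows is electronic energy at ωB97M-V/def2-TZVP on geometries from B3LYP-D3(BJ)/def2-SVP in the gas phase, with each barrier counted from the reactant at its lowest located minimum, wherever nothing else is named. The transfer of H5 from C5 to C6 faces a barrier of 13.3 kcal/mol in electronic energy above the reactant at its lowest located minimum at ωB97M-V/def2-TZVP//B3LYP-D3(BJ)/def2-SVP in the gas phase.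

The same three structures, the saddle point and its two minima, can be evaluated with other methods. With the saddle point and the minima on both sides kept as optimised at B3LYP-D3(BJ)/def2-SVP, the barrier in electronic energy above the reactant at its lowest located minimum in the gas phase comes to 12.3 kcal/mol at B3LYP-D3(BJ)/def2-SVP, 13.6 kcal/mol at M06-2X/6-31G(d), 11.3 kcal/mol at PBE0-D3(BJ)/def2-SVP, 12.5 kcal/mol at ωB97X-D/6-311+G(d,p) and 13.3 kcal/mol at ωB97M-V/def2-TZVP. Two of these values can be set against the level that produced the geometries. Going from B3LYP-D3(BJ)/def2-SVP to M06-2X/6-31G(d)//B3LYP-D3(BJ)/def2-SVP, in electronic energy in the gas phase, raises the barrier, counted from the reactant at its lowest located minimum, by 1.3 kcal/mol. Next, going from B3LYP-D3(BJ)/def2-SVP to ωB97X-D/6-311+G(d,p)//B3LYP-D3(BJ)/def2-SVP, in electronic energy in the gas phase, moves the barrier, counted from the reactant at its lowest located minimum, by 0.2 kcal/mol: the two values count as about the same.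

The medium comes last, in four continuum settings built on two solvents. The barrier, counted from the reactant at its lowest located minimum, rises by 1.7 kcal/mol on the way from the gas phase into a conductor-like polarizable continuum model of acetonitrile, at B3LYP-D3(BJ)/def2-SVP, in electronic energy, and the barrier, counted from the reactant at its lowest located minimum, rises by 1.8 kcal/mol on the way from the gas phase into the SMD (solvation model based on density) continuum model of acetonitrile, at B3LYP-D3(BJ)/def2-SVP, in electronic energy. In the other solvent, the barrier, counted from the reactant at its lowest located minimum, moves by 0.9 kcal/mol on the way from the gas phase into a conductor-like polarizable continuum model of toluene, at B3LYP-D3(BJ)/def2-SVP, in electronic energy: the two values count as about the same, while the barrier, counted from the reactant at its lowest located minimum, rises by 1.1 kcal/mol on the way from the gas phase into the SMD (solvation model based on density) continuum model of toluene, at B3LYP-D3(BJ)/def2-SVP, in electronic energy.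

What remains is the energy of the end point `[CH2:5]=[CH:2]/[CH:9]=[CH:8]\[N:1]=[CH:6]\c1ccc([N+](=O)[O-])cc1`, in which C6 carries the former H5 and the chain ends in a methylene group at C5. The step shows a reaction energy that comes to -18.0 kcal/mol in electronic energy between the minima at the two ends of the path at B3LYP-D3(BJ)/def2-SVP in the gas phase. The step has a reaction energy that comes to -25.1 kcal/mol in electronic energy between the minima at the two ends of the path at ωB97M-V/def2-TZVP//B3LYP-D3(BJ)/def2-SVP in the gas phase.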